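In `C[O:9][CH2:2][CH:1](N)[NH:6]N>>C[O:9][CH:1](N)[CH2:2][NH:6]N`, the two reacting carbons stand next to each other: C2 is a methylene carbon bearing a methoxy group through O9, and C1 bears an amino group, a hydrazinyl group through N6, and one hydrogen. In this step a carbon-nitrogen bond forms, a carbon-oxygen bond forms, a carbon-nitrogen bond breaks and a carbon-oxygen bond breaks; the steps of its class, steps that start from one molecule, taken from two public data sets and computed anew, all share this pattern of bonds between the same elements. The class takes in which changing bonds share an atom and leaves out all else in a structure; in size the members go up to 9 non-hydrogen atoms.

The reactant is an acyclic molecule of seven non-hydrogen atoms with no formal charge. At one end stands a methyl ether, its O9 linking the methyl group to C2; at the other stands C1, a carbon with two nitrogen substituents. N6 carries one hydrogen and a terminal amino group. The four changing bonds lie among four atoms: C1, C2, O9 and N6. C2-O9 breaks and C1-N6 breaks; in the same step C2-N6 forms and C1-O9 forms. O9 is common to the two carbon-oxygen bonds and N6 to the two carbon-nitrogen bonds. At the saddle point, these reacting atoms make up a ring of four atoms. The product is an isomer of the reactant. New in it are C1-O9, which places the methoxy group on C1 beside the amino group and the hydrogen, and C2-N6, which makes C2 a methylene carbon bearing the hydrazinyl group.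

In this class one molecule passes through the saddle point; its barriers here are measured from the minimum at the reactant end of the path, at B3LYP-D3(BJ)/def2-SVP, on that level's own geometries and harmonic frequencies, the gas ideal at 1 atm, 298.15 K. Three terms lead from the electronic barrier to the free energy of activation: zero-point energy, thermal enthalpy, and minus the temperature times the entropy, each as a change. In free energy the barrier of this step reads 73.3 kcal/mol, in electronic energy 77.4 kcal/mol: they differ by the correction, -4.1 kcal/mol. A lone molecule gives up neither its translation nor much of its rotation on the way up, so the entropy term stays small: -0.2 kcal/mol. 104 of this class's steps give a median correction of -4.1 kcal/mol; their middle four fifths span -5.5 kcal/mol to -2.4 kcal/mol; the step told here lies inside that range. With only the electronic barrier of a further step in hand: take off 4.1 kcal/mol, keep 1.7 kcal/mol as margin; at least four of five counted steps lay inside. Here: 77.4 kcal/mol less 4.1 kcal/mol leaves 73.3 kcal/mol, against 73.3 kcal/mol computed: 0.0 kcal/mol apart, inside the margin. On the same geometries the more reliable ωB97M-V/def2-TZVP gives this step an electronic barrier of 86.2 kcal/mol.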